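`C/C(ON)=[C:5]1/[O:7][NH:2]1`

Look with me at three atoms: N2, C5 and O7. In `C/C(ON)=[C:5]1/[O:7][NH:2]1` they are joined to one another, nitrogen to carbon, carbon to oxygen, oxygen back to nitrogen, and every bond that changes in this step lies among them. C5 also carries the double bond to the outer carbon, the one that bears the methyl group and the aminooxy group.

What has to happen to reach `CC(ON)=[C:5]=[NH+:2][O-:7]`? C5-O7 breaks. That is the only bond cut, and no new bond is drawn. O7 stays attached to N2 and is drawn with a negative formal charge, while N2 is drawn positive and keeps its hydrogen. N2-C5 rises to a double bond, so C5 ends up between two double bonds, one on each side. At the saddle point the reacting atoms form a ring of three atoms.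

Now you want a number. How high is the climb for opening that ring, and where does the product end lie against the reactant end? And how does the answer depend on the level you ask? One convention comes before any energy: the level is B3LYP-D3(BJ)/def2-SVP in the gas phase and the energies are given in electronic energy, unless something else is named; a barrier is counted from the minimum at the reactant end of the path. All the structures were optimised there, and each further level is a single point on those same structures.

Start with the geometry's own level. For the opening of the ring the calculation finds a barrier in electronic energy above the minimum at the reactant end of the path at B3LYP-D3(BJ)/def2-SVP in the gas phase that comes to 45.0 kcal/mol. Across the step it comes with a reaction energy in electronic energy between the minima at the two ends of the path at B3LYP-D3(BJ)/def2-SVP in the gas phase that comes to -2.0 kcal/mol.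

What does the next level say? Here you get a barrier in electronic energy above the minimum at the reactant end of the path at M06-2X/def2-TZVP//B3LYP-D3(BJ)/def2-SVP in the gas phase that comes to 51.8 kcal/mol. Set against the starting level, in electronic energy in the gas phase, the change from B3LYP-D3(BJ)/def2-SVP to M06-2X/def2-TZVP//B3LYP-D3(BJ)/def2-SVP raises the barrier, counted from the minimum at the reactant end of the path, by 6.8 kcal/mol. For the two ends of the path the same single points yield a reaction energy in electronic energy between the minima at the two ends of the path at M06-2X/def2-TZVP//B3LYP-D3(BJ)/def2-SVP in the gas phase that comes to 7.7 kcal/mol.

And the third level? The computed result is a barrier in electronic energy above the minimum at the reactant end of the path at ωB97M-V/def2-TZVP//B3LYP-D3(BJ)/def2-SVP in the gas phase that comes to 47.9 kcal/mol. Beside it stands a reaction energy in electronic energy between the minima at the two ends of the path at ωB97M-V/def2-TZVP//B3LYP-D3(BJ)/def2-SVP in the gas phase that comes to 6.0 kcal/mol. As for the shift, in electronic energy in the gas phase, the change from B3LYP-D3(BJ)/def2-SVP to ωB97M-V/def2-TZVP//B3LYP-D3(BJ)/def2-SVP raises the barrier, counted from the minimum at the reactant end of the path, by 2.9 kcal/mol.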